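`[CH2:7]=[N+:4]=[N-:9].COC(=O)C[C:1]#[CH:5]>>COC(=O)C[C:1]1=[CH:5][N:9]=[N:4][CH2:7]1`

`CC(=O)[CH:7]=[N+:4]=[N-:9].COC(=O)C[C:1]#[CH:5]>>COC(=O)C[C:1]1=[CH:5][N:9]=[N:4][C@H:7]1C(C)=O`

The two reactions drawn here belong to one class: read from left to right, each is a 1,3-dipolar cycloaddition of a diazo compound to an alkyne.

The single change between the two structures stands on C7: this carbon carries two hydrogens in the hydrogen member, and in the acetyl member an acetyl group replaces one of them. The hydrogen member starts from diazomethane, the acetyl member from diazoacetone. In each diazo unit C7 is bonded to N4, which bears the formal positive charge, and N4 is bonded to the terminal nitrogen N9, which bears the formal negative charge. The partner in both members is a terminal alkyne with C1 and C5 joined by the triple bond: C5 carries a hydrogen, and C1 carries a methylene group linked to a methyl ester. In both members two bonds form, C7-C1 and N9-C5, and no bond breaks. C7-N4 drops to a single bond, and the triple bond C1-C5 becomes a double bond. The acetyl group is attached directly to C7, an atom of a new bond. Each product is a ring of five atoms, C1, C5, N9, N4 and C7, with the ester side chain on C1. C7 keeps its substituents as a ring carbon, and the acetyl member's product has it drawn as a stereocentre.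

Each structure is the one optimised in the gas phase, with the solvent model added by a single-point calculation; all barriers here are electronic energies from one level, B3LYP-D3(BJ)/def2-SVP; at 1.0 kcal/mol or less a gap counts as too close to call; both members' barriers are counted from the separated molecules. In the gas phase the calculation gives 12.1 kcal/mol for the hydrogen member and 10.8 kcal/mol for the acetyl member: the acetyl member has the lower barrier, by 1.3 kcal/mol. In a conductor-like polarizable continuum model of acetonitrile the barrier is 15.2 kcal/mol for the hydrogen member and 15.9 kcal/mol for the acetyl member: 0.7 kcal/mol apart, and so too close to call. Between the gas phase and the conductor-like model of acetonitrile the two barriers move by +3.1 kcal/mol (the hydrogen member) and +5.1 kcal/mol (the acetyl member); with its sign, as the acetyl member's barrier less the hydrogen member's, the gap reads -1.3 kcal/mol and then +0.7 kcal/mol: a move of 2.0 kcal/mol. Across 406 counted pairs of 379 reactions in this class, the median size of a barrier's move is 1.7 kcal/mol, that of a gap's move 0.6 kcal/mol; 1.3 kcal/mol or less is the move of eight gaps in ten; 281 of the pairs have a gap that is called in the gas phase: in the conductor-like model of acetonitrile the order is kept in 251 of these, turned round in 2 and too close to call in 28; the count takes in this pair too. When a further pair of the class is taken up, the gap in the conductor-like model of acetonitrile is estimated as the gap in the gas phase, plus or minus 1.3 kcal/mol in eight cases of ten; a barrier by itself moves by 1.7 kcal/mol in the median, at least twice as far as a gap (0.6 kcal/mol); how true the continuum model is lies outside these numbers. This pair's own move of the gap, 2.0 kcal/mol, lies beyond the 1.3 kcal/mol that covers eight cases of ten; the pair's order, called in the gas phase, comes too close to call in the conductor-like model of acetonitrile.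

How often such an estimate holds was counted on some computed cases of the class; for further cases it may hold less often.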